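`C=[CH:2]O.C/[CH:4]=[CH:3]/O`

Notes for later, one step, two partners in, one product out. Four atoms make up the ring in which the bonds change: C2, H2, C4 and C3. The whole reaction as drawn is `C=[CH:2]O.C/[CH:4]=[CH:3]/O>>C=[C:2](O)[C@H:3](O)[CH2:4]C`.

One partner is `C=[CH:2]O`: C2 carries a hydroxyl group, H2 and a double bond to an unlabelled methylene end. The other partner is `C/[CH:4]=[CH:3]/O`: C3 carries a hydroxyl group, C4 carries a methyl group, and C3 and C4 share a double bond. In the product, `C=[C:2](O)[C@H:3](O)[CH2:4]C`, C2 is bonded to C3, the former H2 sits on C4, and C4 now carries two hydrogens beside its methyl group.

So two bonds form, C4-H2 and C3-C2, and C2-H2 breaks, while C3-C4 drops to a single bond. Walk round the ring and every one of its four sides is a bond that changes: C2-H2, C4-H2, C3-C4, C3-C2. Both hydroxyl groups are still there in the product, on C2 and C3, and neither carbon-oxygen bond is on my list of changes. The methylene end of the first partner and the methyl group of the second are bystanders as drawn.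

Conventions for everything that comes next: the level is B3LYP-D3(BJ)/def2-SVP in the gas phase and the energies are given in electronic energy, unless something else is named; a barrier is counted from the complex of the two partners. Also, by bond order is meant the Wiberg bond order in the IAO basis.

Near the reactant end of the stretch, the atoms to look at are H2, with its two carbons C2 and C4, and the pair C3 and C2. At 3% of the stretch of the path in which the bonds change the electronic energy at B3LYP-D3(BJ)/def2-SVP in the gas phase is 45.8 kcal/mol above the complex of the two partners, with C4-H2 at 2.00 Å (bond order 0.00), C3-C2 at 2.34 Å (0.03), C2-H2 at 1.06 Å (0.82).

Now the saddle point of the ring. Where does the transition state lie? The transition state lies at 43% of the stretch of the path in which the bonds change. How far have the bond changes come there? Judged by how far the bond changes have come at the transition state, 46% on average (under 40% early, over 60% late), the transition state is central; the per cent of the stretch says where it lies on the way, which is another measure. The path has a single stage.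

How high is the transition state? The calculation gives this ring a barrier of 90.9 kcal/mol in electronic energy above the complex of the two partners at B3LYP-D3(BJ)/def2-SVP in the gas phase. Right beside it goes a barrier of 93.3 kcal/mol in electronic energy above the complex of the two partners at ωB97M-V/def2-TZVP//B3LYP-D3(BJ)/def2-SVP in the gas phase.

Past the saddle point, back to the three bonds I am following by length: C4-H2, C3-C2 and C2-H2. At 78% of the stretch of the path in which the bonds change the electronic energy at B3LYP-D3(BJ)/def2-SVP in the gas phase is 36.9 kcal/mol above the complex of the two partners, with C4-H2 at 1.11 Å (bond order 0.89), C3-C2 at 2.02 Å (0.79), C2-H2 at 2.24 Å (0.01). At 78% of that stretch the path is not yet at its end: the energy there lies 56.4 kcal/mol above the minimum at the product end of the path. The path has a reaction energy in electronic energy between the minima at the two ends of the path at B3LYP-D3(BJ)/def2-SVP in the gas phase that comes to -19.5 kcal/mol.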